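The group that varies sits directly on a reacting atom. In `C1CC1[C:7]#[N+:5][CH2-:1]` the cyclopropyl group stands on C7, C7 is tied by a triple bond to N5, which bears the formal positive charge, and N5 is joined to C1, a methylene end with the formal negative charge. The other molecule is the same in all four members: `C[C:3](C)=[N:4]CC#N`. Its C3 bears two methyl groups and no hydrogen, and its N4 bears a methylene that carries the cyano group. C3 and N4 are joined by a double bond.

The reaction links the two ends of the first molecule to the two atoms of the second: `C1CC1[C:7]#[N+:5][CH2-:1].C[C:3](C)=[N:4]CC#N>>C[C:3]1(C)[C:7](C2CC2)=[N:5][CH2:1][N:4]1CC#N`. C7-C3 forms and C1-N4 forms, while C3-N4 drops to a single bond. No bond is drawn as breaking. One new bond joins carbon to carbon and the other joins carbon to nitrogen. The product `CC1(C)C(C2CC2)=NCN1CC#N` contains a five-membered ring of three carbon atoms and two nitrogen atoms. In that ring the carbon with the two methyl groups stands next to the carbon with the varied group, and a double bond ties this second carbon to a ring nitrogen. The same ring appears in `COCC1=NCN(CC#N)C1(C)C`, `CC(C)C1=NCN(CC#N)C1(C)C` and `CCCC1=NCN(CC#N)C1(C)C`.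

All four members differ in the group on C7 alone. That group is attached to the atom that receives C3, and the chain runs from it through C7 and N5 to C1. Read by the atom bonded to C7, the members fall into two pairs. In the cyclopropyl member and in the isopropyl member, `[CH2-:1][N+:5]#[C:7]C(C)C`, that atom is a carbon bearing one hydrogen and two other carbons. The cyclopropyl group ties those two carbons into a ring, and the isopropyl group leaves them as methyl groups. In the methoxymethyl member, `[CH2-:1][N+:5]#[C:7]COC`, and the propyl member, `[CH2-:1][N+:5]#[C:7]CCC`, the atom on C7 is a methylene carbon bearing one other heavy atom: oxygen in the methoxymethyl member, carbon in the propyl member. The methoxymethyl group alone brings in an atom other than carbon and hydrogen.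

How high is the barrier in each member, and which other quantity changes along with it? For the energies that come next, here the level is ωB97M-V/def2-TZVP//B3LYP-D3(BJ)/def2-SVP in the gas phase, energies are told in electronic energy and a barrier is measured from the separated molecules, save where something else is named.

Two side-by-side views cover the four barriers. For the groups with three carbons in an open chain, the barrier in electronic energy above the separated molecules at ωB97M-V/def2-TZVP//B3LYP-D3(BJ)/def2-SVP in the gas phase for the isopropyl member, 2.8 kcal/mol, and that for the propyl member, 3.3 kcal/mol, are about the same. Next, the barrier in electronic energy above the separated molecules at ωB97M-V/def2-TZVP//B3LYP-D3(BJ)/def2-SVP in the gas phase for the cyclopropyl member, 4.3 kcal/mol, and that for the methoxymethyl member, 4.9 kcal/mol, are about the same. The four barriers cover a range of 2.1 kcal/mol between the lowest and the highest value of the barrier in electronic energy above the separated molecules at ωB97M-V/def2-TZVP//B3LYP-D3(BJ)/def2-SVP in the gas phase in the series.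

Does the reaction energy go along with these barriers? The calculation assigns a reaction energy of -66.0 kcal/mol in electronic energy between the separate, relaxed molecules of the two sides at ωB97M-V/def2-TZVP//B3LYP-D3(BJ)/def2-SVP in the gas phase for the cyclopropyl member. Beside it stands a reaction energy of -65.3 kcal/mol in electronic energy between the separate, relaxed molecules of the two sides at ωB97M-V/def2-TZVP//B3LYP-D3(BJ)/def2-SVP in the gas phase for the methoxymethyl member. The next entry is a reaction energy of -66.8 kcal/mol in electronic energy between the separate, relaxed molecules of the two sides at ωB97M-V/def2-TZVP//B3LYP-D3(BJ)/def2-SVP in the gas phase for the isopropyl member. The last one is a reaction energy of -67.0 kcal/mol in electronic energy between the separate, relaxed molecules of the two sides at ωB97M-V/def2-TZVP//B3LYP-D3(BJ)/def2-SVP in the gas phase for the propyl member.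

The remaining questions concern the transition state itself: where it lies on the path, how far the new bonds have come there, how evenly they change, and how the charge is spread. For these, by bond order is meant the Wiberg bond order in the IAO basis, by charge the IAO charge, at B3LYP-D3(BJ)/def2-SVP. Where on the path does the saddle point lie? The transition state is early in all four members. How far have the two new bonds come? The two forming bonds have made 28% of their change in bond order on average at the transition state of the propyl member, and the two forming bonds have made 28% of their change in bond order on average at the transition state of the isopropyl member. Likewise, the two forming bonds have made 29% of their change in bond order on average at the transition state of the cyclopropyl member, and the two forming bonds have made 29% of their change in bond order on average at the transition state of the methoxymethyl member. Which of the two new bonds has come further in the cyclopropyl member? At the transition state of the cyclopropyl member, C1-N4 is less advanced than C7-C3.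

How evenly do the two bonds change from member to member? The optimised structures give a synchronicity of 0.72 at the transition state of the cyclopropyl member and a synchronicity of 0.74 at the transition state of the isopropyl member. Beside these stand a synchronicity of 0.75 at the transition state of the propyl member and a synchronicity of 0.76 at the transition state of the methoxymethyl member.

The varied group stands on C7. The next quantity is the charge on that atom. In rising order of the charge on C7 at the transition state: the methoxymethyl member, 0.03 e; the isopropyl member, 0.06 e, and the propyl member, 0.06 e, and the cyclopropyl member, 0.07 e, about the same. The other end of the chain is the methylene end, C1. There the calculation has -0.18 e on C1 at the transition state of the propyl member and -0.18 e on C1 at the transition state of the isopropyl member. The two remaining members carry -0.17 e on C1 at the transition state of the cyclopropyl member and -0.16 e on C1 at the transition state of the methoxymethyl member.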